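A forecaster looking at this step had the drawn structures, the bonds that change, the level and the medium. It had no number from the calculation: no energy, no length and no charge. The drawing is `[N-:3]=[N+:8]=[O:9].CC(C)[C:5]#[C:6]C>>CC(C)[c:5]1[n:3][n:8][o:9][c:6]1C`.

The step drawn here, read from left to right, is a 1,3-dipolar cycloaddition of nitrous oxide to an alkyne.

Partner A is `[N-:3]=[N+:8]=[O:9]`, which bears N3, N8 and O9, and partner B is `C[C:6]#[C:5]C(C)C`, which bears C5 and C6. Two bonds form, N3-C5 and O9-C6, and they close a ring of five atoms. C5 carries the isopropyl group and C6 carries the methyl group.

What might the barrier be? The forecaster judged partner A a sluggish dipole. It expected the pi system of partner A to be strongly stabilized. It expected the linear molecule to have to bend considerably on its way to the ring. The forecaster assumed that neither partner would offer a low-lying orbital to speed the step. The forecaster guessed its figure for the barrier from these points.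

How long might the two new bonds be at the transition state? The forecaster reasoned that N3 would be the nucleophilic end of partner A and O9 the electrophilic end, a premise that is probably mistaken, since in nitrous oxide the oxygen is usually the nucleophilic end and the terminal nitrogen the electrophilic one. On that premise, it reasoned that the isopropyl group should place positive character on C5 and make that carbon the better partner for N3. It expected the nitrogen-carbon contact to be the stronger one, and it expected the oxygen-carbon contact to trail. It thought that the isopropyl group would also hold N3 a little farther out. The forecaster guessed a length for each contact from this.

Would the transition state lie near the partners, near the product or midway? The forecaster reasoned that a strongly exothermic step should keep the transition state from being late. It expected the bending of partner A to keep the transition state from being early. It concluded that the transition state would be central.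

Now the calculation, one question at a time. How many stages does the path have? Along the path the bonds change in one stage. The saddle point has a single imaginary frequency of 454i cm-1. O9-C6 makes up 40% of the stretching of the two forming bonds in the imaginary mode, and N3-C5 makes up 60% of the stretching of the two forming bonds in the imaginary mode.

How high is the climb? For the energies, unless something else is named, barriers are counted from the complex of the two partners and given in enthalpy, in the gas phase, at B3LYP-D3(BJ)/def2-TZVP//B3LYP-D3(BJ)/def2-SVP. In the calculation, keeping the structures of the saddle point and of the minima on both sides as B3LYP-D3(BJ)/def2-SVP gave them, the barrier in enthalpy above the complex of the two partners in the gas phase is 26.4 kcal/mol at B3LYP-D3(BJ)/def2-SVP, 24.3 kcal/mol at B3LYP-D3(BJ)/6-31G(d), 30.1 kcal/mol at M06-2X/6-31G(d), 32.7 kcal/mol at ωB97X-D/def2-TZVP and 28.2 kcal/mol at B3LYP-D3(BJ)/def2-TZVP. The blind forecast of 28.0 kcal/mol for the barrier in enthalpy above the complex of the two partners at B3LYP-D3(BJ)/def2-TZVP//B3LYP-D3(BJ)/def2-SVP in the gas phase lies 0.2 kcal/mol under the calculated value and counts as a hit. The whole step comes out with a -33.9 kcal/mol reaction energy at B3LYP-D3(BJ)/def2-TZVP//B3LYP-D3(BJ)/def2-SVP in the gas phase, in enthalpy, between the minima at the two ends of the path.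

Where does the energy of the climb go? Computed partner by partner, the electronic distortion energy of partner B at B3LYP-D3(BJ)/def2-SVP in the gas phase, 10.4 kcal/mol, is smaller than that of partner A, 30.3 kcal/mol. Against that cost stands an electronic interaction energy of -17.9 kcal/mol between the two distorted partners at the transition state at B3LYP-D3(BJ)/def2-SVP in the gas phase.

Which way does charge move between the partners? For the charges and bond orders below, by bond order is meant the Wiberg bond order in the IAO basis, by charge the IAO charge, at B3LYP-D3(BJ)/def2-SVP. The orbitals of partner A come out with the HOMO of partner A at -9.4 eV at B3LYP-D3(BJ)/def2-SVP and the LUMO of partner A at -0.5 eV at B3LYP-D3(BJ)/def2-SVP. Those of partner B come out with the HOMO of partner B at -6.8 eV at B3LYP-D3(BJ)/def2-SVP and the LUMO of partner B at 1.2 eV at B3LYP-D3(BJ)/def2-SVP. Set across the two partners, the gap from the HOMO of partner B to the LUMO of partner A at B3LYP-D3(BJ)/def2-SVP, 6.3 eV, is smaller than the gap from the HOMO of partner A to the LUMO of partner B at B3LYP-D3(BJ)/def2-SVP, 10.6 eV. At the saddle point, partner B has given up 0.13 e of charge at the transition state, and partner A has taken up 0.13 e of charge at the transition state.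

How long are the new contacts? The oxygen end of partner A has O9-C6 at 2.19 Å at the transition state. The forecast of 2.30 Å for O9-C6 is 0.11 Å longer than the calculated value and counts as a hit. The nitrogen end has N3-C5 at 2.03 Å. The forecast of 2.15 Å for N3-C5 is 0.12 Å longer than the calculated value and counts as a hit. The finished ring has O9-C6 at 1.34 Å at the product end of the path and N3-C5 at 1.38 Å.

How far have the bonds come at the saddle point? The forming contacts show an O9-C6 bond order of 0.25 at the transition state and an N3-C5 bond order of 0.37. Within the two partners, the same structure has an O9-N8 bond order of 1.43, an N8-N3 bond order of 2.12 and a C6-C5 bond order of 2.42. O9-C6 stands at 22% of its change in bond order, and N3-C5 stands at 30% of its change in bond order. On average the two forming bonds stand at 26% of their change in bond order. The blind forecast that the transition state would be central does not hold: this is an early transition state.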